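Read the starting ether as drawn, `O=[N+]([O-])/[CH:7]=[CH:3]\[O:4][CH2:2][CH:1]=[CH2:6]`. A nitro group sits on C7, which is doubly bonded to C3. C3 carries the ether oxygen O4, and O4 is tied to the methylene carbon C2. Beyond C2 comes the allyl double bond from C1 to the terminal methylene C6. The allyl carbons bear hydrogens only.

What has to change to reach `O=[N+]([O-])[C@@H:7]([CH2:6][CH:1]=[CH2:2])[CH:3]=[O:4]`? The whole reaction is `O=[N+]([O-])/[CH:7]=[CH:3]\[O:4][CH2:2][CH:1]=[CH2:6]>>O=[N+]([O-])[C@@H:7]([CH2:6][CH:1]=[CH2:2])[CH:3]=[O:4]`. C7-C6 forms and O4-C2 breaks. C3-O4 rises to a double bond, and so does C2-C1. C7-C3 drops to a single bond, and C1-C6 drops to a single bond as well. C7 ends up carrying the nitro group, the aldehyde carbon C3 and the allyl chain.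

Where is the fork? Both paths change the very same bonds and end at the same product. In each, the reacting atoms form a ring of six atoms at the transition state. One path goes by the name boat, the other by the name chair.

What would one say from the structures alone? The forecaster reasoned that a chair would stagger the two three-atom fragments. It reasoned that a boat would eclipse them and would bring C3 and C1 close enough to add repulsion. With nothing on the allyl side, the forecaster thought that no group would penalise the chair. The nitro group was expected to act on both shapes about equally. The forecaster expected that the chair path would have the lower barrier, and that the gap would be somewhat reduced by a flattening from the polar nitro group.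

An energy convention is needed here: barriers are counted from the reactant at its lowest located minimum; unless something else is named they are given in electronic energy, in the gas phase, at ωB97M-V/def2-TZVP//B3LYP-D3(BJ)/def2-SVP. On the ordering of the two shapes, the blind forecast that the chair path would have the lower barrier holds: the barrier in electronic energy above the reactant at its lowest located minimum at ωB97M-V/def2-TZVP//B3LYP-D3(BJ)/def2-SVP in the gas phase on the chair path, 31.3 kcal/mol, is lower than that on the boat path, 34.0 kcal/mol. As to the size of the separation, the blind forecast of 4.0 kcal/mol for the gap by which the chair path would lie below the other, both barriers taken in electronic energy above the reactant at its lowest located minimum at ωB97M-V/def2-TZVP//B3LYP-D3(BJ)/def2-SVP in the gas phase, came out 1.3 kcal/mol too large, which counts as a hit.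

What does each saddle point look like? The boat geometry shows lengths of 2.42 Å for C7-C6 and 2.08 Å for O4-C2 at the boat transition state. The chair geometry shows lengths of 2.37 Å for C7-C6 and 1.98 Å for O4-C2 at the chair transition state.

How far have the two bonds come? For this question, bond orders are Wiberg bond orders in the IAO basis, at B3LYP-D3(BJ)/def2-SVP. On the boat path the two forming and breaking bonds have made 48% of their change in bond order on average at the boat transition state, and O4-C2 is further along than C7-C6 at the boat transition state. On the chair path the two forming and breaking bonds have made 44% of their change in bond order on average at the chair transition state, and at the chair transition state, C7-C6 is less advanced than O4-C2. Set side by side, the mean share of their change in bond order that the two forming and breaking bonds have made at the chair transition state, 44%, and that at the boat transition state, 48%, are about the same. Along the path from reactant to product, the transition state is central in both paths.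

What is the verdict on the barriers? From the common zero, the barrier in electronic energy above the reactant at its lowest located minimum at ωB97M-V/def2-TZVP//B3LYP-D3(BJ)/def2-SVP in the gas phase of the boat path lies 2.7 kcal/mol above that of the chair path. In the calculation, the chair path is favoured over the boat path, of the paths computed.

Does the product side separate the paths? Both end at one molecule, and the reaction energy in electronic energy between the separate, relaxed molecules of the two sides at ωB97M-V/def2-TZVP//B3LYP-D3(BJ)/def2-SVP in the gas phase on the chair path, -19.2 kcal/mol, and that on the boat path, -19.2 kcal/mol, are about the same.

What sets the two geometries apart? For the new carbon-carbon contact, C7-C6 at the boat transition state, 2.42 Å, is longer than that bond at the chair transition state, 2.37 Å. For the carbon-oxygen contact, O4-C2 at the chair transition state, 1.98 Å, is shorter than that bond at the boat transition state, 2.08 Å.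

Which O4-C2 distance goes with which barrier?

In this pair the lower barrier in electronic energy above the reactant at its lowest located minimum at ωB97M-V/def2-TZVP//B3LYP-D3(BJ)/def2-SVP in the gas phase goes with the shorter O4-C2 distance at the transition state.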